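`C/[C:3](C1OCCO1)=[S+:7]\[O-:1].FC(F)(F)[C:2]#[CH:6]>>C[C@@:3]1(C2OCCO2)[S:7][O:1][CH:6]=[C:2]1C(F)(F)F`

`C/[C:3](c1cccc(F)c1)=[S+:7]\[O-:1].FC(F)(F)[C:2]#[CH:6]>>C[C@:3]1(c2cccc(F)c2)[S:7][O:1][CH:6]=[C:2]1C(F)(F)F`

The two reactions drawn here belong to one class: read from left to right, each is a 1,3-dipolar cycloaddition of a sulfine (a thiocarbonyl oxide) to an alkyne.

The single change between the two structures is the group on C3 of the sulfine. In the 1,3-dioxolan-2-yl member this group is a saturated five-membered ring with two oxygen atoms, joined to C3 through the carbon that stands between those oxygens. In the 3-fluorophenyl member it is a benzene ring joined directly to C3, with a fluorine atom meta to that junction. The rest of the drawing is common to both reactions. C3 also carries a methyl group and is double-bonded to S7. S7 bears a formal positive charge and is singly bonded to O1, which bears a formal negative charge. The partner is a terminal alkyne: C2 carries a trifluoromethyl group, C6 carries a hydrogen, and a triple bond joins the two. Two new bonds form, C3-C2 and O1-C6, and no bond breaks. C3-S7 drops to a single bond, and C2-C6 is a double bond in the product. The changed group therefore stands directly on an atom that takes on a new bond. Each product is a neutral five-membered ring of C3, S7, O1, C6 and C2. In it, C2 holds the trifluoromethyl group, and C3 holds the methyl group and the changed group.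

Each structure is optimised at B3LYP-D3(BJ)/def2-SVP, and the harmonic frequencies are computed on it at the same level; the two barriers have the same kind of zero: the separated molecules; the level and the medium stay the same throughout: B3LYP-D3(BJ)/def2-SVP, in the gas phase; two barriers that lie 1.0 kcal/mol or less apart count as too close to call; the zero-point-corrected energy is the electronic energy plus the zero-point energy of the harmonic vibrations.

In electronic energy one finds a barrier of 8.7 kcal/mol for the 1,3-dioxolan-2-yl member and of 6.8 kcal/mol for the 3-fluorophenyl member; the 3-fluorophenyl member's is the lower by 1.9 kcal/mol.

The 1,3-dioxolan-2-yl member comes to a barrier of 9.9 kcal/mol in the zero-point-corrected energy, the 3-fluorophenyl member to one of 8.0 kcal/mol: the 3-fluorophenyl member has the lower barrier, by 1.9 kcal/mol.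

The 1,3-dioxolan-2-yl member's barrier moves by +1.2 kcal/mol from electronic energy to the zero-point-corrected energy, the 3-fluorophenyl member's by +1.2 kcal/mol; the gap, the 3-fluorophenyl member's barrier less the 1,3-dioxolan-2-yl member's, stays at -1.9 kcal/mol: unchanged to the tenth.

Among 562 counted pairs that 457 reactions of the class form, a barrier's move has a median size of 1.0 kcal/mol, a gap's move one of 0.1 kcal/mol, and eight of ten gaps move by no more than 0.3 kcal/mol; the order that is called in electronic energy, in 276 pairs, stands in the zero-point-corrected energy in 256, is turned round in none and is too close to call in 20; this pair is among those counted.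

With a further pair of the class in view, the gap in the zero-point-corrected energy is usually found within 0.3 kcal/mol of the gap in electronic energy; a barrier by itself moves by 1.0 kcal/mol in the median, at least twice as far as a gap (0.1 kcal/mol); how true the harmonic treatment is lies outside these numbers.

The gap of this pair moves by 0.0 kcal/mol, which lies within the 0.3 kcal/mol that covers eight cases of ten; and the order stands: the lower barrier is the 3-fluorophenyl member's in electronic energy and in the zero-point-corrected energy.

How often such an estimate holds was counted on some computed cases of the class; for further cases it may hold less often.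

A basis as small as def2-SVP describes oxidised sulfur poorly. Outside that comparison, on the same geometries, the more reliable ωB97M-V/def2-TZVP gives electronic barriers of 19.8 kcal/mol for the 1,3-dioxolan-2-yl member and 17.5 kcal/mol for the 3-fluorophenyl member.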